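At the reactant end of the path no bond has started to change, and the two molecules stand apart as drawn: `COC(=O)[c:3]1c(=O)o[cH:1][cH:8][cH:9]1.CC(=O)N[CH:5]=[CH2:4]>>COC(=O)[C@@:3]12C(=O)O[C@@H:1]([CH:8]=[CH:9]1)[CH2:4][C@H:5]2NC(C)=O`. As drawn, from left to right, this step is a Diels-Alder reaction of a 2-pyrone with an alkene.

The pyrone `COC(=O)[c:3]1[cH:9][cH:8][cH:1]oc1=O` is a ring of six atoms, five carbons and one oxygen, and the ring oxygen is bonded to a lactone carbonyl carbon. In the labelled drawing, C3 and C1 are separated by C9 and C8 on one side of the ring, and by the lactone carbonyl carbon and the ring oxygen on the other. C3 carries no hydrogen. It bears the methyl ester group and is bonded to the lactone carbonyl carbon, so two carbonyl groups sit directly on this atom. C1 bears one hydrogen and is bonded to the ring oxygen. C8 and C9 each bear one hydrogen and no other group.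

The alkene `[CH2:4]=[CH:5]NC(C)=O` has two unlike ends. C5 bears one hydrogen and the nitrogen of an acetamide group, and that nitrogen keeps its own hydrogen and its acetyl group. C4 is a methylene end with two hydrogens and no other group.

Two bonds form in this step: C3-C5 joins the ester-bearing ring carbon to the nitrogen-bearing alkene carbon, and C1-C4 joins the oxygen-bearing ring carbon to the methylene end. No bond breaks as drawn. Within the old ring and the old alkene, C3-C9 drops to a single bond, C8-C1 drops to a single bond, C5-C4 drops to a single bond, and C9-C8 rises to a double bond.

The product `COC(=O)[C@@:3]12[CH:9]=[CH:8][C@@H:1]([CH2:4][C@H:5]1NC(C)=O)OC2=O` is bicyclic, with C3 and C1 as its bridgeheads. Three bridges of two atoms each run between them: the lactone carbonyl carbon with the ring oxygen, the alkene unit C9 and C8, and the saturated unit C5 and C4. C3 now has four carbon neighbours: the ester carbon, the lactone carbonyl carbon, C9 and C5. C1 keeps its hydrogen and its oxygen. The ester group and the acetamide group end up on neighbouring carbons, C3 and C5, and the ester group, the lactone and the acetamide group are otherwise drawn alike on both sides.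

Counted from the complex of the two partners, the energies are electronic, at B3LYP-D3(BJ)/def2-SVP in the gas phase; how far a bond has come is measured by the share made of its change in Wiberg bond order from end to end of the path. 19.3 kcal/mol is the barrier, -11.8 kcal/mol the reaction energy. The saddle point in numbers: C3-C5 2.68 Å (bond order 0.17) and C1-C4 1.95 Å (bond order 0.52). The 181 steps of its class, computed alike, have a median of 40% for how far the two forming bonds have come at the saddle point, and eight of ten lie between 37% and 43%; here it is 36% on the mean: this step lies at the lower edge of that span, within a point of its end. Up to a reaction energy of -14.4 kcal/mol, their median, these steps make up the more downhill half, with saddle points at a median of 40%; the other half at 41%: within a point of each other: in this class the two halves do not part; this step is of the less downhill half. Its class beside two others computed alike, in the order of their median reaction energies; each gives that median and the median of how far the bonds have come at the saddle points: an oxidation of a sulfide or thiophene at sulfur by a peracid, 80 steps: -41.9 kcal/mol, 26%; this step's class, 181 steps: -14.4 kcal/mol, 40%; an addition of a carboxylic acid to a carbodiimide over a ring of six, giving the O-acylisourea, 47 steps: -5.9 kcal/mol, 48%. Within 3 points of the median of this step's class: there lie eight of ten or more of its steps, and so much a next step of the class has to allow for. With the geometries unchanged, a better level, ωB97M-V/def2-TZVP, gives this step a reaction energy of -20.6 kcal/mol. At ωB97M-V/def2-TZVP the median reaction energy for this step's class would be about -21 kcal/mol in place of -14.4 kcal/mol. At ωB97M-V/def2-TZVP the median reaction energy for the oxidation of a sulfide or thiophene at sulfur by a peracid would be about -52 kcal/mol in place of -41.9 kcal/mol.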